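Student: Which bonds change when this peracid meets this pyridine, and how far does the barrier shift?

Tutor: Take the groups at the reacting atoms straight from the drawing: `CC(=O)c1cc[n:7]cc1.C[C:9](=[O:6])[O:5][OH:2]>>CC(=O)c1cc[n+:7]([O-:2])cc1.C[C:9]([OH:6])=[O:5]`. The step drawn here, read from left to right, is an oxidation of a pyridine at nitrogen to its N-oxide by a peracid. The pyridine has a six-membered ring. Its nitrogen, N7, bears no hydrogen and stands between two ring carbons, each with one hydrogen, and an acetyl group sits on the ring carbon para to N7. The partner is peracetic acid. There C9 carries a methyl group, a double bond to O6 and a single bond to O5. O5 is joined to O2, and O2 bears H2. O2-O5 breaks, and O2 passes from O5 to N7, where N7-O2 forms. In the product, N7 carries a formal plus charge and O2 a formal minus charge. O2-H2 breaks too, and H2 passes to O6, where H2-O6 forms. C9-O6 drops to a single bond, and O5-C9 rises to a double bond. The second product is acetic acid.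

The barriers told here are electronic energies, all at B3LYP-D3(BJ)/def2-SVP; every structure stays as optimised in the gas phase; a solvent model changes the energy alone; a barrier is counted from the separated molecules. For this step the calculation gives a barrier of 13.6 kcal/mol in the gas phase and of 8.9 kcal/mol in a conductor-like polarizable continuum model of acetonitrile; that makes a shift of -4.7 kcal/mol. With 56 steps of this class counted, the median shift of the barrier is -4.6 kcal/mol; eight of ten lie between -5.3 kcal/mol and -3.6 kcal/mol; this step is one of the counted; it lies within that span. When a further step of the class is taken up, take 4.6 kcal/mol off its barrier in the gas phase to estimate the one in the conductor-like model of acetonitrile, the margin being 1.0 kcal/mol (so far does the span reach from its median); the margin is on the shift alone, not on how true the continuum model is. On the present step 13.6 kcal/mol less 4.6 kcal/mol comes out at 9.0 kcal/mol; computed in the conductor-like model of acetonitrile, the barrier is 8.9 kcal/mol, and that leaves 0.1 kcal/mol, inside the margin; with nothing taken off the gap would be 4.7 kcal/mol.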